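`c1ccc([NH2+:4][BH3-:8])cc1.C[N:6]=[CH2:9]`

A phenyl ring sits on N4 and a methyl group on N6 in the reaction as drawn, `c1ccc([NH2+:4][BH3-:8])cc1.C[N:6]=[CH2:9]>>c1ccc([NH:4][BH2:8])cc1.C[NH:6][CH3:9]`. The step drawn here, read from left to right, is a transfer of two hydrogens from an amine borane to an imine. On the left, `[BH3-:8][NH2+:4]c1ccccc1` carries a formal plus charge on N4 and a formal minus charge on B8. N4 bears H4, another hydrogen and the phenyl ring, and it is bonded to B8. B8 bears H8 and two further hydrogens. Its partner `[CH2:9]=[N:6]C` is the imine: N6 has the methyl group and a double bond to C9, and C9 is a methylene end with two hydrogens. Two neutral molecules stand on the right. In `[BH2:8][NH:4]c1ccccc1`, N4 bears the phenyl ring, one hydrogen and B8, and B8 bears two hydrogens. The other product, `C[NH:6][CH3:9]`, is dimethylamine, with the former H4 on N6 and two methyl groups, one of which is C9 with the former H8 on it. Two bonds are new on the product side: H4-N6 and H8-C9. Two are gone: H4-N4 and B8-H8. H4 passes from N4 to N6, and H8 passes from B8 to C9. C9-N6 drops to a single bond. Reaction energies are differences between the separate, relaxed molecules of the two sides; the energies are electronic, in the gas phase; the two levels differ in how the energy is computed, not in the structures: the geometries are those of B3LYP-D3(BJ)/def2-SVP. The reaction energy of this step is -35.0 kcal/mol at B3LYP-D3(BJ)/def2-SVP, -33.0 kcal/mol at B3LYP-D3(BJ)/def2-TZVP; the shift is +2.0 kcal/mol. In this class, with 127 steps counted, the shift has a median of +1.1 kcal/mol, eight of ten from +0.5 kcal/mol to +1.8 kcal/mol; this step is among those counted and lies over that span. Given a further step of the class, the estimate of the reaction energy at B3LYP-D3(BJ)/def2-TZVP is the value at B3LYP-D3(BJ)/def2-SVP plus 1.1 kcal/mol, give or take 0.7 kcal/mol, that span's farthest reach from its median; the margin tells how well the one level can stand in for the other in this class, not how accurate either is. Applied to this step, the rule turns -35.0 kcal/mol into -33.9 kcal/mol (plus 1.1 kcal/mol); the calculation at B3LYP-D3(BJ)/def2-TZVP has -33.0 kcal/mol; the difference, 0.9 kcal/mol, is outside the margin.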